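The forecaster had the two drawn structures, the list of bonds that change, and nothing computed. The reactant is `N[C@@H:7]([CH:2]=O)C/[CH:6]=[CH:8]\O`, an open chain with an amino group and a formyl group on C7 and an enol at the other end. The product is `N[C@@H:7]1C[C@H:6]1[C@@H:8](O)[CH:2]=O`, where C7 and C6 belong to a three-membered ring and the formyl group stands on C8. No length, no energy and no bond order was in view.

What has to happen can be read off the drawing. C7-C2 breaks, which frees the formyl carbon. C2-C8 forms, which sets that carbon down next to the hydroxyl group. C7-C6 forms and closes the ring. The reaction with its labels is `N[C@H:7](C/[CH:6]=[CH:8]\O)[CH:2]=O>>N[C@@H:7]1C[C@H:6]1[C@@H:8](O)[CH:2]=O`.

How did the reasoning go from there? The forecaster pictured the formyl carbon migrating from C7 to C8 in a single event, with the alkene spent on the new ring bond. It reasoned, mistakenly, that the hydroxyl group would make C8 nucleophilic toward C2; in an enol the nucleophilic carbon is the far one, here C6. From that mistaken premise the forecaster argued that the enol carbon C8 would drive the process, so C2-C8 should come out slightly shorter than C7-C2 at the saddle point. The migrating carbon was expected to sit roughly midway between its old and its new partner.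

On the height of the climb, the forecaster thought that a bridged array of partial bonds would be costly to build without a catalyst. It reasoned that the product would take on a small ring and that the conjugated enol would be given up. A large barrier was expected on that account. The forecaster judged that the energy change between the two ends would be small and that the bonds would be roughly midway in their change, so the saddle point should be central.

Where does the formyl carbon stand at the saddle point? The reacting atoms C7, C6, C8 and C2 form a ring of four there. On the side of the new partner, the optimised structure has C2-C8 at 1.75 Å at the transition state. The forecast of 2.05 Å for C2-C8 is 0.30 Å longer than the calculated value.

What of the old partner? The bond starts from C7-C2 at 1.53 Å at the reactant end of the path, and the saddle point shows C7-C2 at 1.99 Å at the transition state. For this separation, the forecast of 2.15 Å for C7-C2 is 0.16 Å longer than the calculated value.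

The ring bond remains to be placed. The same geometry has C7-C6 at 2.08 Å, against C7-C6 at 1.51 Å at the product end of the path.

How high is the climb? One convention is needed beforehand: what follows is electronic energy at M06-2X/def2-TZVP on geometries from B3LYP-D3(BJ)/def2-SVP in the gas phase wherever nothing else is named, with each barrier counted from the minimum at the reactant end of the path. The calculation gives a barrier of 70.1 kcal/mol in electronic energy above the minimum at the reactant end of the path at M06-2X/def2-TZVP//B3LYP-D3(BJ)/def2-SVP in the gas phase. The blind forecast of 52.0 kcal/mol for the barrier in electronic energy above the minimum at the reactant end of the path at M06-2X/def2-TZVP//B3LYP-D3(BJ)/def2-SVP in the gas phase lies 18.1 kcal/mol under the calculated value.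

How far have the bonds come at that point? A definition goes with the answer: by bond order is meant the Wiberg bond order in the IAO basis, by charge the IAO charge, at B3LYP-D3(BJ)/def2-SVP. For the bond to the new partner, C2-C8 has covered 61% of the way to its product bond order at the transition state. For the bond to the old one, C7-C2 has covered 51% of the way to its product bond order, and for the ring bond, C7-C6 has covered 21% of the way to its product bond order. Over the set, on average the three forming and breaking bonds stand at 44% of their change in bond order. As to the place of the saddle point on the path, the blind forecast that the transition state would be central holds: the saddle point is central.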